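`COC(=O)[CH2:5][CH2:6][Se@@:3](C)=[O:4]`

An ester group sits on C5, the carbon C6 next to it is a methylene that carries the selenium atom Se3, and Se3 also bears a methyl group and a double bond to the oxygen O4. As drawn, the reaction is `COC(=O)[CH2:5][CH2:6][Se@@:3](C)=[O:4]>>COC(=O)[CH:5]=[CH2:6].C[Se:3][OH:4]`. As drawn, from left to right, this step is a selenoxide syn elimination. The left side is one molecule, `COC(=O)[CH2:5][CH2:6][Se@@:3](C)=[O:4]`, with H5 on C5 and a stereocentre drawn at Se3. The right side is two molecules: methyl acrylate `[CH2:6]=[CH:5]C(=O)OC` and `C[Se:3][OH:4]`, a small selenium compound with Se3 between a methyl group and O4, and with the former H5 on O4. One bond is new: H5-O4. Two bonds are gone: H5-C5 and C6-Se3. C5-C6 rises to a double bond, and Se3-O4 drops to a single bond. H5, C5, C6, Se3 and O4 are the reacting atoms, and at the transition state they form a ring of five atoms. A reaction energy is the difference between the separate, relaxed molecules of the two sides; the two levels differ in how the energy is computed, not in the structures: the geometries are those of B3LYP-D3(BJ)/def2-SVP; the comparison is of electronic energies in the gas phase. The reaction energy of this step is -3.7 kcal/mol at B3LYP/def2-SVP, 3.0 kcal/mol at B3LYP-D3(BJ)/def2-SVP; the shift is +6.7 kcal/mol; the reaction energy's sign turns between the two levels. In this class, with 99 steps counted, the shift has a median of +8.2 kcal/mol, eight of ten from +6.4 kcal/mol to +11.7 kcal/mol; this step, one of those counted, lies inside that span. On a further step of the class, add 8.2 kcal/mol to the value at B3LYP/def2-SVP, and the result estimates that step's reaction energy at B3LYP-D3(BJ)/def2-SVP, with a margin of 3.5 kcal/mol (how far that span reaches from its median); the margin is on the shift between the two levels alone, not on how accurate either level is. This step by the rule: -3.7 kcal/mol plus 8.2 kcal/mol comes to 4.5 kcal/mol; at B3LYP-D3(BJ)/def2-SVP the calculation gives 3.0 kcal/mol; the two values lie 1.5 kcal/mol apart, inside the margin.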